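The alkene `[CH2:1]=[CH:5]C` carries a methyl group on C5, while C1 is a plain methylene end. In the other molecule, `N[NH:4][NH2:8]`, three nitrogen atoms stand in a chain. N4 is the middle one, bonded to an amino group, to N8 and to H4. N8 is a chain end and bears H8 and a further hydrogen that stays where it is.

Which bonds must change? The whole step is `C[CH:5]=[CH2:1].N[NH:4][NH2:8]>>C[CH2:5][CH3:1].[H]/[N:8]=[N:4]/N`. C5-H4 forms and C1-H8 forms, N4-H4 breaks and N8-H8 breaks. N4-N8 rises to a double bond, and C5-C1 drops to a single bond. The six reacting atoms C5, C1, H8, N8, N4 and H4 make up a ring in the transition state.

What would one expect from these structures alone? The forecaster reasoned that a cyclic transfer of two hydrogen atoms between closed-shell molecules should pass through one saddle point, so that the path would run in one stage. It reasoned that both molecules are neutral and that nothing activates either of them, so the barrier should not be small. The forecaster thought that the amino group on N4 would help the emerging double bond and bring the barrier down somewhat. The forecaster argued that C1 is the open terminal carbon and that N8 carries the more accessible hydrogens, so N8-H8 should change before C5-H4. It thought that the bonds made and the bonds broken would roughly balance in energy, so the transition state should be central.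

How many stages does the path have? On the shape of the path: the blind forecast that the path would run in one stage holds: the path has a single stage.

To follow the path, conventions are needed. For the energies, the level is B3LYP-D3(BJ)/def2-SVP in the gas phase and the energies are given in electronic energy, unless something else is named; a barrier is counted from the complex of the two partners. For the bonds, the bond orders are of Wiberg's kind, in the IAO basis and the charges are IAO charges.

Where do the two hydrogen atoms stand on the way up? The thing to look at is each hydrogen's distance to its nitrogen and to its carbon: at 26% of the stretch of the path in which the bonds change the electronic energy at B3LYP-D3(BJ)/def2-SVP in the gas phase is 17.7 kcal/mol above the complex of the two partners, with C5-H4 at 1.70 Å (bond order 0.11), C1-H8 at 1.75 Å (0.11), N4-H4 at 1.05 Å (0.80), N8-H8 at 1.05 Å (0.81).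

How high is the top? The calculation gives a 28.4 kcal/mol barrier in electronic energy above the complex of the two partners at B3LYP-D3(BJ)/def2-SVP in the gas phase. On the same geometry, the calculation also gives a 38.2 kcal/mol barrier in electronic energy above the complex of the two partners at ωB97M-V/def2-TZVP//B3LYP-D3(BJ)/def2-SVP in the gas phase. On the height: the blind forecast of 32.0 kcal/mol for the barrier in electronic energy above the complex of the two partners at B3LYP-D3(BJ)/def2-SVP in the gas phase came out 3.6 kcal/mol too high.

Where on the path does the top lie? The calculation finds that the transition state comes at 44% of the stretch of the path in which the bonds change. On its position: the blind forecast that the transition state would be central holds: judged by how far the bond changes have come, the transition state is central.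

What does the ring look like just past the top? Again the four bonds to H4 and H8 are the ones to watch: at 49% of the stretch of the path in which the bonds change the electronic energy at B3LYP-D3(BJ)/def2-SVP in the gas phase is 25.9 kcal/mol above the complex of the two partners, with C5-H4 at 1.24 Å (bond order 0.59), C1-H8 at 1.41 Å (0.47), N4-H4 at 1.42 Å (0.33), N8-H8 at 1.28 Å (0.46).

Do the two transfers go one by one? The calculation finds that along the path N4-H4 and C1-H8 change together. On the sequence: the blind forecast that N8-H8 would change before C5-H4 along the path has the numbers leaning against it: just past the top they put C5-H4 ahead, though not by enough on every measure for a firm call.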